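Where along the path from open chain to ring does the transition state of this step lie? Start with the drawing: `CC[C:3](=[O:6])[CH-:2][N+:1]#[C:8]C(F)F>>CC[c:3]1[o:6][c:8](C(F)F)[n:1][cH:2]1`. The step drawn here, read from left to right, is a ring closure of a C-acyl nitrile ylide to an oxazole.

Look at the left side first. C3 carries an ethyl group and is double-bonded to O6. C2 bears one hydrogen and the formal negative charge, and it links C3 to N1. N1 has the formal positive charge and is triple-bonded to C8, which carries the difluoromethyl group. The right side is a five-membered ring.

What has to happen? One bond forms, C8-O6, and nothing in the drawing breaks. C3-O6 drops to a single bond. C2-C3 rises to a double bond, and C8-N1 drops from a triple to a double bond. So ask yourself: how wide is the gap between O6 and C8 at the saddle point, and how much bonding is there across it?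

The optimised structure has a C8-O6 distance of 2.37 Å at the transition state, against a C8-O6 distance of 1.36 Å at the product end of the path. Bond orders are Wiberg bond orders in the IAO basis and charges are IAO charges, at B3LYP-D3(BJ)/def2-SVP. C8-O6 has covered 14% of the way to its product bond order at the transition state, with C8-O6 with a bond order of 0.21. Around the ring you find C3-O6 with a bond order of 1.67, C2-C3 with a bond order of 1.14 and C8-N1 with a bond order of 2.05. The transition state is early.

Does charge move between the two atoms of the new bond on the way there? At the oxygen you read O6 with a charge of -0.43 e at the reactant end of the path and O6 with a charge of -0.43 e at the transition state. At the carbon you read C8 with a charge of -0.01 e at the reactant end of the path and C8 with a charge of 0.07 e at the transition state.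

Now, how high is the climb? The setting, unless another is named: free energy (low modes after Grimme, 1 M), ωB97X-D/def2-SVP//B3LYP-D3(BJ)/def2-SVP, the gas phase, with a barrier measured from the minimum at the reactant end of the path. Level after level on the same structures (the saddle point and the minima on both sides, from B3LYP-D3(BJ)/def2-SVP), the barrier in free energy (low modes after Grimme, 1 M) above the minimum at the reactant end of the path in the gas phase reads 3.8 kcal/mol at B3LYP-D3(BJ)/def2-SVP, 3.9 kcal/mol at B3LYP/6-31G(d), 4.7 kcal/mol at M06-2X/6-31G(d), 3.5 kcal/mol at ωB97M-V/def2-TZVP and 4.1 kcal/mol at ωB97X-D/def2-SVP.

What does a surrounding continuum do? At B3LYP-D3(BJ)/def2-SVP, in electronic energy, the SMD (solvation model based on density) continuum model of acetonitrile in place of the gas phase raises the barrier, counted from the reactant at its lowest located minimum, by 2.7 kcal/mol. For the other solvent, at B3LYP-D3(BJ)/def2-SVP, in electronic energy, the SMD (solvation model based on density) continuum model of toluene in place of the gas phase raises the barrier, counted from the reactant at its lowest located minimum, by 1.7 kcal/mol.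

And where does the step end? The path closes with a reaction energy that comes to -43.5 kcal/mol in free energy (low modes after Grimme, 1 M) between the minima at the two ends of the path at ωB97X-D/def2-SVP//B3LYP-D3(BJ)/def2-SVP in the gas phase.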